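How high a barrier does the methyl radical meet when it adds to this ring, and how long is the new bond at the saddle point?

Let us begin with the forecaster, who was given the structures and the bonds that change; it could see no number from the calculation. It had this reaction in front of it: `[c:5]12[cH:8][c:4](Cc3c(OCC(O)=O)n(nc3C(F)(F)F)Cc3cccc(c3)OC)ccc2OCO1.[CH3:2]>>OC(=O)COc1n(Cc2cc(OC)ccc2)nc(C(F)(F)F)c1C[C:4]1C=CC2OCO[C:5]=2[C@H:8]1[CH3:2]`. As drawn, the step is an attack of a small carbon radical at a ring carbon of a six-membered aromatic ring. Read the drawing with care. The methyl carbon is C2, and the ring carbon it attacks is C8, which bears a hydrogen in the substrate and has C4 and C5 as ring neighbours. C8-C2 forms, and no bond is drawn as breaking. In the product, C8 carries both the methyl group and its hydrogen, while the unpaired electron is drawn on C4.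

The forecaster reasoned that the product would spread its spin over C4, C5 and the ring carbon para to C8. The forecaster expected stabilisation of the developing radical to lower the barrier slightly. The forecaster assumed a nearly neutral methyl radical and expected little polar help from the ring oxygens. The forecaster expected the two flanking substituents to add a small cost, and it reasoned that the two effects would nearly cancel. That should leave an electronic barrier close to that of methyl adding to a plain benzene ring. The forecaster next reasoned that joining two species would cost translational and rotational entropy, and it expected the transition state to recover part of this in low modes. The forecaster pictured an early transition state, so it expected C8-C2 to remain long, well beyond a normal single bond.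

Now we can turn to the calculation. Throughout, the measure is gas-phase free energy (298 K and 1 atm, low modes treated after Grimme), from the separated molecules. The origin of the geometries and energies is OrbMol v2, a neural network potential.

For the addition of the methyl radical at C8, the computation yields a 19.4 kcal/mol barrier. The blind forecast of 18.0 kcal/mol for the barrier came out 1.4 kcal/mol too low. For the whole step, the energy balance comes to a reaction energy of -2.7 kcal/mol, between the separate, relaxed molecules of the two sides. One starting conformer underlies the barrier.

Now look at the geometry around the attacked carbon. The ring has a C4-C8 separation of 1.40 Å at the reactant end of the path and C5-C8 at 1.37 Å at the reactant end of the path. Next comes C4-C8 at 1.43 Å at the transition state, beside C5-C8 at 1.40 Å at the saddle point. Then come C4-C8 at 1.52 Å at the path's end and C5-C8 at 1.48 Å at the end of the path.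

That leaves the new bond, which shows a C8-C2 length of 1.55 Å at the path's product end. Set beside that is C8-C2 at 2.18 Å in the transition state; the guess of 2.29 Å for C8-C2 lay 0.11 Å too long. The potential was built to copy ωB97M-V/def2-TZVPD. The energy of the separated reactants was raised by four tenths of a kcal/mol, a correction fitted to DFT on steps of this kind.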